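Let us start with what the forecaster has in view: the two structures, the bonds that change, the level, the medium and the question. It has no energy, no length and no bond order from the calculation. We put the reaction on the board: `Cl[C:8]([CH:10]=[C:6]=[O:7])=[O:2].C1CC1[CH:4]=[O:3]>>Cl[C:8]1=[CH:10][C:6](=[O:7])[O:3][C@@H:4](C2CC2)[O:2]1`.

As drawn, from left to right, this step is a [4+2] cycloaddition of an alpha-oxoketene with a carbonyl compound to a 1,3-dioxin-4-one. Partner A is `[O:7]=[C:6]=[CH:10][C:8](=[O:2])Cl`, which bears O2, C6, O7, C8 and C10, and partner B is `[O:3]=[CH:4]C1CC1`, which bears O3 and C4.

Let us walk along partner A. O2 is a carbonyl oxygen on C8, C8 carries the chlorine and is joined to C10, and C10 is joined to C6, the ketene carbon, which carries O7. In partner B, O3 and C4 make up the aldehyde carbonyl, and C4 carries the cyclopropyl group. Two bonds form, O2-C4 and C6-O3. The product is drawn with a six-membered ring. In the drawing, C8-C10 rises to a double bond. Likewise C10-C6 drops to a single bond, O2-C8 drops to a single bond and C4-O3 drops to a single bond.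

Now we follow the forecaster from those drawings. The forecaster reasoned that the central ketene carbon C6 should be strongly electrophilic and that O3 should be the nucleophilic end of the aldehyde. The forecaster thought the lone pair on O3 would add into the ketene while O2 would only begin to reach toward C4. From that, one would expect C6-O3 to be fairly advanced at the saddle point and O2-C4 to remain long. The forecaster expected the chlorine on C8 and the cyclopropyl group on C4 to help the addition along. The forecaster judged the ketene to be a reactive cumulene that should react in a polar, concerted way, and it reasoned from there to a barrier above the complex. The forecaster concluded that the transition state should sit early on the path, since the ring would still be far from closed.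

Now we turn to the calculation. The level is ωB97M-V/def2-TZVP//B3LYP-D3(BJ)/def2-SVP in the gas phase and the energies are given in free energy (low modes after Grimme, 1 M), unless something else is named; a barrier is counted from the complex of the two partners. We do have a saddle point, one with a single imaginary frequency of 130i cm-1. For its height the calculation gives an 11.2 kcal/mol barrier in free energy (low modes after Grimme, 1 M) above the complex of the two partners at ωB97M-V/def2-TZVP//B3LYP-D3(BJ)/def2-SVP in the gas phase. The blind forecast of 14.0 kcal/mol for the barrier in free energy (low modes after Grimme, 1 M) above the complex of the two partners at ωB97M-V/def2-TZVP//B3LYP-D3(BJ)/def2-SVP in the gas phase lies 2.8 kcal/mol over the calculated value. Across the whole step we have a reaction energy in free energy (low modes after Grimme, 1 M) between the minima at the two ends of the path at ωB97M-V/def2-TZVP//B3LYP-D3(BJ)/def2-SVP in the gas phase that comes to -8.0 kcal/mol.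

Let us draw the geometry of the saddle point next. The optimised structure has a C6-O3 distance of 1.71 Å at the transition state. The forecast of 1.78 Å for C6-O3 is 0.07 Å longer than the calculated value and counts as a hit. The other forming bond shows an O2-C4 distance of 2.27 Å. The forecast of 2.25 Å for O2-C4 is 0.02 Å shorter than the calculated value and counts as a hit. For scale, the product end of the path carries an O2-C4 distance of 1.45 Å at the product end of the path and a C6-O3 distance of 1.38 Å.

What about the electrons? Here we look at the frontier orbitals of the two partners. The gap from the HOMO of partner A to the LUMO of partner B at B3LYP-D3(BJ)/def2-SVP, 7.3 eV, is larger than the gap from the HOMO of partner B to the LUMO of partner A at B3LYP-D3(BJ)/def2-SVP, 4.5 eV. Charges are IAO charges and bond orders are Wiberg bond orders in the IAO basis, at B3LYP-D3(BJ)/def2-SVP. Partner B has given up 0.30 e of charge at the transition state, and partner A has taken up 0.30 e of charge at the transition state.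

We also want the price of reaching this geometry. The electronic distortion energy of partner A at B3LYP-D3(BJ)/def2-SVP in the gas phase, 23.7 kcal/mol, is larger than that of partner B, 3.9 kcal/mol. For the contact between the two, the calculation reports an electronic interaction energy of -28.9 kcal/mol between the two distorted partners at the transition state at B3LYP-D3(BJ)/def2-SVP in the gas phase.

One question remains on the board: how far have the new bonds come? The transition state carries a C6-O3 bond order of 0.50 at the transition state and an O2-C4 bond order of 0.13. C6-O3 has covered 51% of the way to its product bond order, and O2-C4 has covered 14% of the way to its product bond order. The two forming bonds have made 33% of their change in bond order on average. The blind forecast that the transition state would be early holds: the transition state is early.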